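Which groups sit on the reacting atoms, and what do the two sides hold? The reaction as drawn is `COC(OC)[CH2:6][CH2:4][S@+:9](C)[CH2-:7]>>C[S:9][CH3:7].COC(OC)[CH:6]=[CH2:4]`.

The step drawn here, read from left to right, is an alpha',beta elimination of a free sulfonium ylide over five centres, the ylide carbon taking the beta hydrogen, giving an alkene and a sulfide.

What is the molecule on the left? It is `[CH2-:7][S@@+:9](C)[CH2:4][CH2:6]C(OC)OC`. S9 bears the formal positive charge and a methyl group, and C7, a methylene carbon bonded to S9, bears the formal negative charge. A two-carbon chain runs from S9: C4 is bonded to S9, and C6 is bonded to C4. H6 is one of the two hydrogens on C6. Next to C6 stands a carbon with two methoxy groups and one hydrogen.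

What stands on the right? There are two molecules. The sulfide `C[S:9][CH3:7]` holds S9 and C7, and the alkene `[CH2:4]=[CH:6]C(OC)OC` holds C4 and C6. The formal positive charge on S9 and the formal negative charge on C7 are both gone on the product side.

Which bonds differ between the two sides? One bond is new: H6-C7, which makes C7 a methyl carbon. Two bonds are gone: H6-C6 and C4-S9. C6-C4 rises to a double bond, with C4 at the end of the alkene.

The class is one in which one molecule becomes two; everything here is at B3LYP-D3(BJ)/def2-SVP in the gas phase, the geometries and harmonic frequencies too; the two reaction energies told here are taken between the separate, relaxed molecules of the two sides, as the product side's energy less the reactant side's; free energies are for ideal gases at 298.15 K, each species at 1 atm. The correction of this step is -12.6 kcal/mol: its reaction energy is -27.3 kcal/mol in electronic energy and -39.9 kcal/mol in free energy. The entropy term alone comes to -11.6 kcal/mol: two molecules move and turn freely where one did, and what was vibration is now free motion; beside the entropy term stands -1.0 kcal/mol of zero-point energy and thermal enthalpy. Whatever the class, over 8,144 computed steps in which one molecule becomes two, the largest with 24 non-hydrogen atoms, the corrections centre on a median of -15.1 kcal/mol, with four in five between -17.1 kcal/mol and -13.3 kcal/mol; a step of an unknown class can go by this: take 15.1 kcal/mol off its electronic reaction energy, give or take 2.0 kcal/mol. That margin comes from the steps counted, most of which lose a small molecule, and does not hold for every class: many steps that split a molecule take off about 18 kcal/mol. The 50 steps counted for this class have their median correction at -12.9 kcal/mol, and four in five of the corrections lie between -13.6 kcal/mol and -11.8 kcal/mol; the step told here stands inside that range. On a further step of the class the estimate of the reaction energy in free energy is its electronic reaction energy less 12.9 kcal/mol, give or take 1.1 kcal/mol, that range's farthest reach from its median; it is the correction's spread that the margin measures: how accurate the reaction energy is at this level is another matter. This step by the coarser rule: -42.4 kcal/mol, against -39.9 kcal/mol from the calculation, a gap of 2.5 kcal/mol, outside that rule's margin of 2.0 kcal/mol. With the class known, -27.3 kcal/mol less 12.9 kcal/mol comes to -40.2 kcal/mol, which leaves 0.3 kcal/mol to the computed -39.9 kcal/mol, inside the class's margin of 1.1 kcal/mol; of the two the class's rule lands nearer.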